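`C[C:8](=[O:3])[C@@H:5](c1cccnc1)[SiH3:7]`

Look first at what sits where, and take nothing else for granted. C5 carries a hydrogen, a pyridine ring joined through its third position and a silyl group whose silicon is Si7. Next door, C8 carries a methyl group and the carbonyl oxygen O3, and C5 and C8 are directly bonded. The step as drawn is `C[C:8](=[O:3])[C@@H:5](c1cccnc1)[SiH3:7]>>C/[C:8]([O:3][SiH3:7])=[CH:5]/c1cccnc1`. As drawn, from left to right, this step is a 1,3-shift of a silyl group from carbon to oxygen.

Read from the two sides, Si7-O3 forms and Si7-C5 breaks. C5-C8 rises to a double bond and C8-O3 drops to a single bond, so the pyridine ring and the methyl group stay on the carbons that carried them.

What could one foresee from the drawing alone? The forecaster pictured silicon bridging C5 and O3 at once, and it concluded that the shift would pass in a single concerted stage with no intermediate. The forecaster reasoned that oxophilic silicon would gain more in the silicon-oxygen bond than it gave up in the silicon-carbon bond. It expected a moderately downhill step, and it judged that such a step should have a central transition state. The forecaster thought that electrophilic silicon would draw the oxygen lone pair toward it readily. It expected Si7-O3 to begin forming ahead of the rupture of Si7-C5. The forecaster argued that the pyridine ring on C5 would spread the negative charge developing there and lower the barrier. It guessed a figure for the barrier on these terms.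

Now for what the calculation has to say. The level is B3LYP-D3(BJ)/def2-SVP in the gas phase and the energies are given in electronic energy, unless something else is named; a barrier is counted from the minimum at the reactant end of the path. The bond orders are of Wiberg's kind, in the IAO basis.

Does Si7 ever hold on to both O3 and C5? At 50% of the stretch of the path in which the bonds change the electronic energy at B3LYP-D3(BJ)/def2-SVP in the gas phase is 29.7 kcal/mol above the minimum at the reactant end of the path, with Si7-O3 at 2.01 Å (bond order 0.33), Si7-C5 at 2.20 Å (0.51).

Then where on that stretch is the transition state? The transition state comes at 59% of the stretch of the path in which the bonds change.

And by the bond orders of Si7-O3 and Si7-C5, how far along is it? The blind forecast that the transition state would be central holds: the two forming and breaking bonds have made 56% of their change in bond order at the transition state, on average: by that measure (under 40% early, over 60% late) it is central; where it lies on the way, in per cent of the stretch, is another measure.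

Does Si7-O3 really move ahead of Si7-C5? The blind forecast that Si7-O3 would change before Si7-C5 along the path stays open: the calculation does not settle it.

Does anything split the path into separate stages? The forecast that the path would run in one stage holds: along the path the bonds change in one stage.

How high is the barrier that Si7 has to cross? One figure is a 28.2 kcal/mol barrier in electronic energy above the minimum at the reactant end of the path at ωB97M-V/def2-TZVP//B3LYP-D3(BJ)/def2-SVP in the gas phase. Beside it stands a 31.3 kcal/mol barrier in electronic energy above the minimum at the reactant end of the path at B3LYP-D3(BJ)/def2-SVP in the gas phase. The blind forecast of 30.0 kcal/mol for the barrier in electronic energy above the minimum at the reactant end of the path at B3LYP-D3(BJ)/def2-SVP in the gas phase lies 1.3 kcal/mol under the calculated value and counts as a hit.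

What remains of Si7-C5 near the close of the stretch? At 97% of the stretch of the path in which the bonds change the electronic energy at B3LYP-D3(BJ)/def2-SVP in the gas phase is 11.7 kcal/mol above the minimum at the reactant end of the path, with Si7-O3 at 1.74 Å (bond order 0.71), Si7-C5 at 2.76 Å (0.04). At 97% of that stretch the path is not yet at its end: the energy there lies 20.9 kcal/mol above the minimum at the product end of the path. The calculation gives a reaction energy in electronic energy between the minima at the two ends of the path at B3LYP-D3(BJ)/def2-SVP in the gas phase that comes to -9.2 kcal/mol.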